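Notes to self on the nitrone plus acrolein cycloaddition, walked from the reactant end onward.

Start where nothing has changed yet. One partner is `C=CC[N+:4](=[CH2:3])[O-:7]`: N4 carries a formal positive charge, is drawn with a double bond to the methylene carbon C3, holds the negatively charged O7, and also bears an allyl group that takes no part in the reaction. The other partner is `O=C[CH:1]=[CH2:8]`: a carbon-carbon double bond between C1 and the terminal methylene C8, with the aldehyde group attached to C1. The product is `C=CC[N:4]1[CH2:3][C@@H:1](C=O)[CH2:8][O:7]1`, a saturated ring of five atoms running N4, C3, C1, C8, O7 and back to N4, with the aldehyde group still on C1, which is now a stereocentre.

Reading the drawings side by side gives the bookkeeping. C3-C1 forms. O7-C8 forms. C3-N4 drops to a single bond, and C1-C8 drops to a single bond. At the transition state the reacting atoms form a ring of five atoms; the calculation I am following is the exo one, with the aldehyde carbonyl group s-trans to the C1-C8 double bond.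

Questions to carry along the path. How high is the climb? Where in the course of the bond changes does the top sit? How long are the two new contacts at the top, and how much bonding do they already hold? Do the bond changes come in one go or in separate phases?

Two conventions, so I do not trip over them later. On energies: barriers are counted from the complex of the two partners; unless something else is named they are given in electronic energy, in the gas phase, at B3LYP-D3(BJ)/def2-SVP. On bonding: by bond order is meant the Wiberg bond order in the IAO basis.

The thing to look at on the way up is the pair of contacts between the partners, carbon to carbon on one side and oxygen to carbon on the other. Partway up, at 25% of the stretch of the path in which the bonds change the electronic energy at B3LYP-D3(BJ)/def2-SVP in the gas phase is 6.6 kcal/mol above the complex of the two partners, with C3-C1 at 2.61 Å (bond order 0.10), O7-C8 at 2.27 Å (0.17).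

Next stop is the top of the profile, with the same two contacts in view and the energy beside them. There, at 53% of that stretch the energy is 11.6 kcal/mol, with C3-C1 at 2.25 Å (bond order 0.34), O7-C8 at 1.97 Å (0.44).

On the location of the saddle point, the transition state comes at 53% of the stretch of the path in which the bonds change. A second way of placing it looks at the bonds themselves: judged by how far the bond changes have come, the transition state is early.

Now the question of phases. For the course of the whole set of changes, along the path the bonds change in one stage. For each new bond there is also a midpoint marker worth copying down: C3-C1 is half changed at 63% of the stretch of the path in which the bonds change, and O7-C8 is half changed at 57% of that stretch.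

That leaves the height of the climb, which I want at both levels side by side for later use. The optimised path itself has a barrier of 11.6 kcal/mol in electronic energy above the complex of the two partners at B3LYP-D3(BJ)/def2-SVP in the gas phase. A single-point energy on the same geometries yields a barrier of 13.0 kcal/mol in electronic energy above the complex of the two partners at ωB97M-V/def2-TZVP//B3LYP-D3(BJ)/def2-SVP in the gas phase.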